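In the step `O=[S@:1]1[CH2:7][CH:3]=[CH:8][C@H:6](Cc2ccccc2)[O:5]1>>O=[S:1]=[O:5].c1ccc(C/[CH:6]=[CH:8]\[CH:3]=[CH2:7])cc1`, a benzyl group and one hydrogen sit on C6, which is joined to O5 and to C8 of the C3-C8 double bond. The step drawn here, read from left to right, is a retro-hetero-Diels-Alder loss of sulfur dioxide from a sultine to a diene. The reactant is a six-membered ring of S1, C7, C3, C8, C6 and O5. S1 carries an exocyclic oxygen besides its ring bonds to O5 and to the methylene carbon C7, and both S1 and C6 are drawn as stereocentres. On the product side stand two molecules. One is sulfur dioxide, in which S1 holds O5 and the exocyclic oxygen. The other is an open-chain diene running from the methylene end C7 through C3 and C8 to C6, with the benzyl group on C6. Its C8-C6 double bond is drawn cis, with the benzyl group and C3 on one side, and neither S1 nor C6 is a stereocentre on this side of the reaction. Two bonds break, C7-S1 and C6-O5, and no new connection between atoms appears. C7-C3 rises to a double bond, as do C8-C6 and O5-S1, while C3-C8 drops to a single bond. Both levels are run on one set of geometries, from B3LYP-D3(BJ)/def2-SVP; reaction energies are differences between the separate, relaxed molecules of the two sides; the energies are electronic, in the gas phase. For this step the calculation gives a reaction energy of 7.7 kcal/mol at B3LYP/def2-SVP and of 17.6 kcal/mol at B3LYP-D3(BJ)/def2-SVP: a shift of +9.9 kcal/mol. Within the class, over 326 counted steps, the shift has its median at +7.7 kcal/mol; +6.0 kcal/mol to +8.9 kcal/mol holds eight of ten; this step is among those counted and lies over that span. For a further step in this class, its reaction energy at B3LYP/def2-SVP plus 7.7 kcal/mol stands for the one at B3LYP-D3(BJ)/def2-SVP, with a margin of 1.7 kcal/mol, that span's farthest reach from its median; the margin is on the shift between the two levels alone, not on how accurate either level is. Worked on this step, 7.7 kcal/mol plus 7.7 kcal/mol makes 15.4 kcal/mol, where B3LYP-D3(BJ)/def2-SVP gives 17.6 kcal/mol; the difference, 2.2 kcal/mol, is outside the margin. Oxidised sulfur needs a larger basis than def2-SVP. With the geometries unchanged, a better level, ωB97M-V/def2-TZVP, gives this step a reaction energy of +11.8 kcal/mol.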